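`O=[C:4]=[C:5](F)F.C[C:2]#[C:1]C1OCCO1`

Two bonds to make, C5-C2 and C4-C1, in `O=[C:4]=[C:5](F)F.C[C:2]#[C:1]C1OCCO1>>C[C:2]1=[C:1](C2OCCO2)[C:4](=O)[C:5]1(F)F`. Nothing breaks outright: C5-C4 drops to a single bond, and C1-C2, drawn triple on the left, is drawn double on the right. Keep the atoms straight. On the left, C4 carries the oxygen and C5 carries both fluorines. C1 carries the five-membered ring with two oxygens, and C2 carries the methyl group. On the right, C1, C2, C4 and C5 make up a four-membered ring, and C4 keeps its oxygen. As drawn, from left to right, this step is a [2+2] cycloaddition of a ketene with an alkyne to a cyclobutenone.

Note to self: the saddle point and the minima on both sides were optimised at B3LYP-D3(BJ)/def2-SVP, and each other level here is a single point on those geometries. What is open? How high is the barrier at the geometry's own level, how far does that number differ at the other levels, and what happens to the reaction energy from one level to the next?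

Convention for these notes: the setting, unless another is named: electronic energy, B3LYP-D3(BJ)/def2-SVP, the gas phase, with a barrier measured from the complex of the two partners. For the saddle point, the calculation gives a barrier of 7.6 kcal/mol in electronic energy above the complex of the two partners at B3LYP-D3(BJ)/def2-SVP in the gas phase. For the whole step, the figure to remember is a reaction energy of -67.5 kcal/mol in electronic energy between the minima at the two ends of the path at B3LYP-D3(BJ)/def2-SVP in the gas phase.

Start with the name closest to that one: keep the functional and change the basis set. The saddle point now comes out with a barrier of 6.9 kcal/mol in electronic energy above the complex of the two partners at B3LYP-D3(BJ)/def2-TZVP//B3LYP-D3(BJ)/def2-SVP in the gas phase. The whole step carries a reaction energy of -64.9 kcal/mol in electronic energy between the minima at the two ends of the path at B3LYP-D3(BJ)/def2-TZVP//B3LYP-D3(BJ)/def2-SVP in the gas phase. From B3LYP-D3(BJ)/def2-SVP to B3LYP-D3(BJ)/def2-TZVP//B3LYP-D3(BJ)/def2-SVP the barrier, counted from the complex of the two partners, moves by 0.7 kcal/mol: the two values count as about the same; both barriers are in electronic energy in the gas phase.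

Next on my list is B3LYP/6-31G(d). Here the saddle point has a barrier of 7.2 kcal/mol in electronic energy above the complex of the two partners at B3LYP/6-31G(d)//B3LYP-D3(BJ)/def2-SVP in the gas phase. For the whole step, this single point yields a reaction energy of -68.3 kcal/mol in electronic energy between the minima at the two ends of the path at B3LYP/6-31G(d)//B3LYP-D3(BJ)/def2-SVP in the gas phase. From B3LYP-D3(BJ)/def2-SVP to B3LYP/6-31G(d)//B3LYP-D3(BJ)/def2-SVP the barrier, counted from the complex of the two partners, moves by 0.4 kcal/mol: the two values count as about the same; both barriers are in electronic energy in the gas phase.

Now another functional altogether, ωB97X-D/6-311+G(d,p). The saddle point stands at a barrier of 9.2 kcal/mol in electronic energy above the complex of the two partners at ωB97X-D/6-311+G(d,p)//B3LYP-D3(BJ)/def2-SVP in the gas phase. The whole step comes to a reaction energy of -72.6 kcal/mol in electronic energy between the minima at the two ends of the path at ωB97X-D/6-311+G(d,p)//B3LYP-D3(BJ)/def2-SVP in the gas phase. From B3LYP-D3(BJ)/def2-SVP to ωB97X-D/6-311+G(d,p)//B3LYP-D3(BJ)/def2-SVP the barrier, counted from the complex of the two partners, rises by 1.6 kcal/mol; both barriers are in electronic energy in the gas phase.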